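Which bonds are made and which are lost in `[CH2:6]=[NH+:8][CH2-:5].C1CC1[C:1]#[CH:3]>>C1CC1[C:1]1=[CH:3][CH2:6][NH:8][CH2:5]1`, and where does this step stand in its class? The step drawn here, read from left to right, is a 1,3-dipolar cycloaddition of an azomethine ylide to an alkyne. Two bonds form: C6-C3 and C5-C1. The double bond C6-N8 drops to a single bond, and the triple bond C3-C1 becomes a double bond; no bond breaks outright as drawn. On the left stands the ylide `[CH2:6]=[NH+:8][CH2-:5]`: C6 is a methylene end double-bonded to N8, N8 carries one hydrogen and the formal positive charge, and C5, a methylene end with the formal negative charge, is singly bonded to N8. The alkyne `C1CC1[C:1]#[CH:3]` is terminal: C3 bears a hydrogen, and C1 bears a cyclopropyl group, a three-membered carbon ring. On the right stands `C1CC1[C:1]1=[CH:3][CH2:6][NH:8][CH2:5]1`, a five-membered ring of C1, C3, C6, N8 and C5 with no formal charge, an amine hydrogen on N8 and the cyclopropyl group on C1.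

Electronic energies in the gas phase are used throughout; one set of geometries, optimised at B3LYP-D3(BJ)/def2-SVP, serves both levels; by reaction energy is meant the difference between the separate, relaxed molecules of the two sides. For this step the calculation gives a reaction energy of -76.6 kcal/mol at B3LYP/def2-SVP and of -82.3 kcal/mol at B3LYP-D3(BJ)/def2-SVP: the reaction energy shifts by -5.7 kcal/mol. Within the class, over 482 counted steps, the median shift is -7.4 kcal/mol and eight of ten fall between -9.2 kcal/mol and -6.0 kcal/mol; this step is among those counted and lies over that span. On a further step of the class, take 7.4 kcal/mol off the value at B3LYP/def2-SVP, and the result estimates that step's reaction energy at B3LYP-D3(BJ)/def2-SVP, usually to within 1.8 kcal/mol, as far as that span reaches from the median; what the margin covers is the shift's spread among the counted steps, not the error of either level. For this step the rule yields -76.6 kcal/mol less 7.4 kcal/mol, that is -84.0 kcal/mol, against -82.3 kcal/mol at B3LYP-D3(BJ)/def2-SVP, a gap of 1.7 kcal/mol, inside the margin; a step beyond the span's end nearer the median can still lie inside the margin, which is the span's longer side.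

How often such an estimate holds was counted on some computed cases of the class; for further cases it may hold less often.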